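Which bonds have to be made in `N#C[C:5]([CH:8]=[CH2:1])=[CH2:3].C[C:6](c1ccccc1)=[S:4]>>C[C@@:6]1(c2ccccc2)[CH2:3][C:5](C#N)=[CH:8][CH2:1][S:4]1`? You need C3-C6 and C1-S4, two new single bonds. As drawn, from left to right, this step is a hetero-Diels-Alder reaction of a diene with a thiocarbonyl compound. Take the diene, `[CH2:1]=[CH:8][C:5](=[CH2:3])C#N`, and walk along its four-carbon chain: C3, C5, C8, C1. The chain has double bonds at C3-C5 and C8-C1, with a single bond at C5-C8 between them. What do the carbons carry? C3 and C1 are the two methylene ends, C5 carries the cyano group, and C8 carries one hydrogen. And the partner? It is `C[C:6](=[S:4])c1ccccc1`, whose thiocarbonyl carbon C6 carries a methyl group and a phenyl ring and is double-bonded to the sulfur S4. Which atom pairs with which? The methylene end C3 meets the carbon C6, and the methylene end C1 meets the sulfur S4. What happens to the bonds already there? C3-C5 drops to a single bond, and so does C8-C1. C6-S4 drops to a single bond as well, while C5-C8 rises to a double bond. What do you end up with? You get `C[C@@:6]1(c2ccccc2)[CH2:3][C:5](C#N)=[CH:8][CH2:1][S:4]1`, a six-membered ring of five carbons and one sulfur. In it, C6 now bears the methyl group, the phenyl ring, S4 and C3. The geometries come from B3LYP-D3(BJ)/def2-SVP; the barriers, electronic energies in the gas phase, count from the separated molecules. This step's barrier reads 6.7 kcal/mol at B3LYP-D3(BJ)/def2-SVP and 13.1 kcal/mol at ωB97M-V/def2-TZVP, a move by +6.4 kcal/mol. The median move among 148 steps of its class computed alike is +6.1 kcal/mol; eight of ten moves range from +3.9 kcal/mol to +7.2 kcal/mol: this step lies inside that span. For a next step computed alike expect the barrier at ωB97M-V/def2-TZVP within 2.2 kcal/mol of its barrier at B3LYP-D3(BJ)/def2-SVP plus the class's median: among the steps counted the allowance covered eight of ten or more. By themselves this step's two barriers differ by 6.4 kcal/mol; with the median added the sum reads 12.8 kcal/mol and misses by 0.3 kcal/mol: within the allowance. This step is one of the 148 steps counted.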